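In `C[Si](C)(C)O[CH2:8][C:7](=O)[N:3]=[N+:5]=[N-:2]>>C[Si](C)(C)O[CH2:8][N:3]=[C:7]=O.[N:5]#[N:2]`, which bonds have to be made and broken, and what stands on each side?

Start with the bonds: C8-N3 is the one new bond, and C8-C7 and N3-N5 are the two that are gone on the product side. As drawn, from left to right, this step is a Curtius rearrangement. On the left stands one molecule, `C[Si](C)(C)O[CH2:8][C:7](=O)[N:3]=[N+:5]=[N-:2]`, an acyl azide. Its three nitrogens form a chain from N3 through N5 to N2, with a formal positive charge on N5 and a formal negative charge on N2. N3 is the end of that chain bonded to the carbonyl carbon C7. C7 also holds the carbonyl oxygen and the methylene carbon C8, and C8 carries two hydrogens and an oxygen bearing a trimethylsilyl group. On the right stand two molecules. One is `C[Si](C)(C)O[CH2:8][N:3]=[C:7]=O`, an isocyanate. In it C8 has passed from C7 to N3, and C7-N3 rises to a double bond. C7 has two neighbours left, N3 and its oxygen. The other molecule is `[N:5]#[N:2]`, dinitrogen, built from N5 and N2 and carrying no formal charge. There N5-N2 rises to a triple bond.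

Both levels are run on one set of geometries, from B3LYP-D3(BJ)/def2-SVP; all energies are electronic energies in the gas phase; a reaction energy is the difference between the separate, relaxed molecules of the two sides. The reaction energy of this step is -46.5 kcal/mol at B3LYP-D3(BJ)/def2-SVP, -56.2 kcal/mol at ωB97M-V/def2-TZVP; the shift is -9.7 kcal/mol. Over 224 counted steps of this class, the median shift is -9.1 kcal/mol and eight of ten fall between -9.6 kcal/mol and -8.6 kcal/mol; among those counted, this step lies under that span. For a further step in this class, the estimate of the reaction energy at ωB97M-V/def2-TZVP is the value at B3LYP-D3(BJ)/def2-SVP less 9.1 kcal/mol, allowing 0.5 kcal/mol, as far as that span reaches from the median; what the margin covers is the shift's spread among the counted steps, not the error of either level. For this step the rule yields -46.5 kcal/mol less 9.1 kcal/mol, that is -55.6 kcal/mol, against -56.2 kcal/mol at ωB97M-V/def2-TZVP, 0.6 kcal/mol away, outside the margin.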